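Let us start with what the forecaster had on the board and what it lacked. It had the two drawn molecules, the product, the list of bonds that change, and the method. It had no geometry, no energy and no bond order from the calculation. Here is the reaction with its labels: `C=[C:1]=[C:4]=O.N#[C:7][CH:8]=O>>C=[C:1]([C:4](=O)[C:7]#N)[CH:8]=O`. To fix the names, partner A is `N#[C:7][CH:8]=O`, which bears C7 and C8, and partner B is `C=[C:1]=[C:4]=O`, which bears C1 and C4. Reading the drawing, C4-C7 forms, C1-C8 forms, and C8-C7 breaks. The reacting atoms C1, C4, C7 and C8 make a ring of four atoms at the saddle point.

Now the reasoning from the structures alone. The forecaster reasoned that C4 is the electrophilic carbon of its molecule and that C1 is the nucleophilic one. It thought that C7 could leave C8 as a cyanide-like unit and move over to C4. The closing of C1 onto C8 was expected to come afterwards, once C8 had been left poor in electrons. From that the forecaster inferred that C4-C7 should be the shorter of the two new contacts at the saddle point, with C1-C8 expected to be the longer one. On the barrier, the forecaster argued that a four-centre arrangement should be costly and that the bond to be broken should be a strong one. It thought that polar character would ease this only in part. On the position of the saddle point, the forecaster reasoned that a stable product would pull it toward the reactants, and it judged that the breaking of a strong bond would keep it in the middle.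

We turn to the optimised saddle point, one bond after the other. For the contact between the carbonyl carbon and the cyano carbon we find C4-C7 measuring 2.36 Å at the transition state. The forecast of 1.95 Å for C4-C7 was 0.41 Å too short. The other new bond comes out as C1-C8 measuring 1.57 Å. On this second distance, the forecast of 2.30 Å for C1-C8 was 0.73 Å too long. The bond that has to go shows C8-C7 measuring 1.88 Å.

Lengths tell us where the atoms are; how far has each bond come? A word on definitions before we answer: bond orders are Wiberg bond orders in the IAO basis and charges are IAO charges, at B3LYP-D3(BJ)/def2-SVP. By that count, C1-C8 has made 81% of its change in bond order at the transition state, and C8-C7 has made 49% of its change in bond order. For the remaining bond, C4-C7 has made 14% of its change in bond order. The forecast that C4-C7 would form ahead of C1-C8 does not hold: C1-C8 is both shorter and further along. Over the set, the three forming and breaking bonds have made 48% of their change in bond order on average. As to where that places the saddle point along the path, the blind forecast that the transition state would be central holds: this is a central transition state.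

What remains is the height of the climb. Our convention: energies are given in electronic energy at ωB97M-V/def2-TZVP//B3LYP-D3(BJ)/def2-SVP in the gas phase, unless something else is named, and a barrier is counted from the complex of the two partners. The calculation gives a 25.3 kcal/mol barrier in electronic energy above the complex of the two partners at ωB97M-V/def2-TZVP//B3LYP-D3(BJ)/def2-SVP in the gas phase. Against that number, the blind forecast of 38.0 kcal/mol for the barrier in electronic energy above the complex of the two partners at ωB97M-V/def2-TZVP//B3LYP-D3(BJ)/def2-SVP in the gas phase was 12.7 kcal/mol too high.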